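What can be read off the drawing alone? The reactant `C/[CH:7]=[CH:5]\[C:9](N)=[CH:1]\C` is an open chain of four reacting carbons, C7, C5, C9 and C1. The two ends, C7 and C1, each carry a methyl group and a hydrogen. C9 carries the amino group, and C5 has a hydrogen only. The product `C[CH:7]1[CH:5]=[C:9](N)[CH:1]1C` holds the same four carbons in a ring of four atoms. To get there, C1-C7 forms. C9-C1 drops to a single bond, C9-C5 rises to a double bond, and C5-C7 drops to a single bond. The amino group ends up on the one double bond that remains in the ring.

What would one expect from that much? The forecaster reasoned that closing the open chain to a four-membered ring should cost energy. It argued that the barrier would therefore have to cover the barrier of the reverse opening and the energy of the reaction on top of it. The methyl groups at the ends were expected to make the reactant less stable and so to shorten the climb somewhat. The amino group was expected to change the barrier only slightly, perhaps upward. Because the step should run against the energy, the forecaster concluded that the saddle point would look like the ring, a late transition state. It also held that the turning of the ends and the making of the new bond would go along with each other, so that the path should run in one stage.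

Before any number can be weighed, two conventions have to be known. For the energies, barriers are counted from the minimum at the reactant end of the path; unless something else is named they are given in electronic energy, in the gas phase, at B3LYP-D3(BJ)/def2-SVP. For the bonds, bond orders are Wiberg bond orders in the IAO basis and charges are IAO charges.

Now the path, from the reactant end onward. The thing to watch is the distance between the two methyl-bearing ends and the bond order between them. The calculation gives a point on the way up: at 26% of the stretch of the path in which the bonds change the electronic energy at B3LYP-D3(BJ)/def2-SVP in the gas phase is 33.3 kcal/mol above the minimum at the reactant end of the path, with C1-C7 at 2.44 Å (bond order 0.24).

How high is the top? The calculation gives a barrier of 41.6 kcal/mol in electronic energy above the minimum at the reactant end of the path at B3LYP-D3(BJ)/def2-SVP in the gas phase. A second level on the same geometry gives a barrier of 42.9 kcal/mol in electronic energy above the minimum at the reactant end of the path at ωB97M-V/def2-TZVP//B3LYP-D3(BJ)/def2-SVP in the gas phase. On the height, the blind forecast of 38.0 kcal/mol for the barrier in electronic energy above the minimum at the reactant end of the path at B3LYP-D3(BJ)/def2-SVP in the gas phase came out 3.6 kcal/mol too low.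

Where on the path does that top stand? According to the calculation, the transition state lies at 53% of the stretch of the path in which the bonds change. As to its position, the blind forecast that the transition state would be late does not hold: judged by how far the bond changes have come, the transition state is central.

Beyond the top, the same pair of atoms is the one to look at again, and the energy with it. The calculation finds that at 77% of the stretch of the path in which the bonds change the electronic energy at B3LYP-D3(BJ)/def2-SVP in the gas phase is 34.0 kcal/mol above the minimum at the reactant end of the path, with C1-C7 at 1.97 Å (bond order 0.80).

One question remains: how do the bond changes spread over the path? On the shape of the path, the blind forecast that the path would run in one stage holds: along the path the bonds change in one stage.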